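`C[C:5](C)(/[CH:2]=[CH:7]/c1c(F)c(F)c(F)c(F)c1F)[S:3][C:8]#[N:6]`

I start with the drawing. C5 carries two methyl groups and S3. S3 carries C8, and C8 ends in N6: that is the thiocyanate unit, with S3 at one end and N6 at the other. C2 sits next to C5, and C2 is double-bonded to C7. C7 carries a pentafluorophenyl ring and a hydrogen. C2 carries a hydrogen too. Now I write the step out in full: `C[C:5](C)(/[CH:2]=[CH:7]/c1c(F)c(F)c(F)c(F)c1F)[S:3][C:8]#[N:6]>>C[C:5](C)=[CH:2][C@@H:7](c1c(F)c(F)c(F)c(F)c1F)[N:6]=[C:8]=[S:3]`.

N6 has to reach C7, and S3 has to leave C5. So N6-C7 forms and S3-C5 breaks. C2-C7 drops to a single bond. C5-C2 rises to a double bond. C8-S3 rises to a double bond. On the product side, C7 carries four different groups: the hydrogen, the ring, C2 and N6. The two methyl groups stay on C5. C8 stands between N6 and S3, double-bonded to each. As drawn, from left to right, this step is a [3,3]-sigmatropic rearrangement of an allylic cyanate or thiocyanate to an isocyanate or isothiocyanate. At the transition state the reacting atoms form a ring of six atoms: C5, S3, C8, N6, C7 and C2.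

That is all I can read off the drawing. Now I walk the path from the reactant end. Charges are IAO charges and bond orders are Wiberg bond orders in the IAO basis. Unless the sentence names something else, read every energy as electronic energy at B3LYP-D3(BJ)/def2-SVP in the gas phase and every barrier as measured from the minimum at the reactant end of the path. My two bonds to watch are N6-C7 and S3-C5. 1% of the way along the stretch of the path in which the bonds change, the electronic energy at B3LYP-D3(BJ)/def2-SVP in the gas phase lies 3.8 kcal/mol above the minimum at the reactant end of the path; N6-C7 measures 2.87 Å (bond order 0.01), S3-C5 measures 2.03 Å (0.77).

Next, the top of the climb. Where does the transition state lie? The transition state comes at 65% of the stretch of the path in which the bonds change. How high is the barrier? The climb comes out as a 14.9 kcal/mol barrier in electronic energy above the minimum at the reactant end of the path at B3LYP-D3(BJ)/def2-SVP in the gas phase. Beside it stands a 24.1 kcal/mol barrier in electronic energy above the minimum at the reactant end of the path at ωB97M-V/def2-TZVP//B3LYP-D3(BJ)/def2-SVP in the gas phase. How far have the bond changes come at that point? Judged by how far the bond changes have come at the transition state, 57% on average (under 40% early, over 60% late), the transition state is central; the per cent of the stretch says where it lies on the way, which is another measure.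

Do N6-C7 and S3-C5 change together or one after the other? Along the path N6-C7 lags behind S3-C5. I take S3-C5 and then N6-C7. S3-C5 is half changed at 30% of the stretch of the path in which the bonds change, and N6-C7 is half changed at 77% of that stretch. The path runs in two stages through a single transition state, with no minimum between them.

I return to N6 and C7, with S3 and C5 beside them. 99% of the way along the stretch of the path in which the bonds change, the electronic energy at B3LYP-D3(BJ)/def2-SVP in the gas phase lies 3.5 kcal/mol above the minimum at the reactant end of the path; N6-C7 measures 1.52 Å (bond order 0.86), S3-C5 measures 3.21 Å (0.01). From the point at 99% of that stretch the energy has 9.8 kcal/mol yet to fall to the minimum at the product end of the path. For the whole step the calculation gives a reaction energy that comes to -6.3 kcal/mol in electronic energy between the minima at the two ends of the path at B3LYP-D3(BJ)/def2-SVP in the gas phase. This step's reaction energy is better taken from ωB97M-V/def2-TZVP, which on the same geometries gives -0.5 kcal/mol.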